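`O=[S:9]1(=O)[CH2:8][C:1](OC(F)(F)F)=[C:7](C(F)(F)F)[CH2:4]1>>O=[S:9]=O.FC(F)(F)O[C:1](=[CH2:8])[C:7](C(F)(F)F)=[CH2:4]`

`O=[S:9]1(=O)[CH2:8][C:1](c2cc(F)cc(F)c2)=[C:7](C(F)(F)F)[CH2:4]1>>O=[S:9]=O.Fc1cc(F)cc([C:1](=[CH2:8])[C:7](C(F)(F)F)=[CH2:4])c1`

The two reactions shown share their class: either one, taken from left to right as drawn, is a cheletropic loss of sulfur dioxide from a 3-sulfolene to a diene.

Same in the trifluoromethoxy member and the 3,5-difluorophenyl member: the ring and everything on it apart from one position. Each left-hand side is one molecule, a five-membered ring of one sulfur and four carbons, with two oxygens on the sulfur. Each right-hand side is two separate molecules, sulfur dioxide and an open-chain diene. Labels, for when I come back to this: S9 is the ring sulfur, bonded to the methylene carbons C8 and C4; C1 and C7 are the two ring carbons joined by the double bond, and C7 carries a trifluoromethyl group.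

The bond changes are identical in both members. Gone on the right-hand side: C8-S9 and C4-S9, which break. C8-C1 rises to a double bond, C7-C4 rises to a double bond, and C1-C7 drops to a single bond. C8 and C4 are the methylene ends of the diene, and C1 and C7 are its inner carbons.

The one changed group is the one on C1: trifluoromethoxy, bonded through its oxygen, in one member, and 3,5-difluorophenyl, bonded through a ring carbon, in the other. On the left-hand side it sits directly on C1, an atom whose bonds change, next to C8 and C7 and one atom away from the sulfur-bearing C8. On the right-hand side it is still on C1, now an inner diene carbon, next to the methylene end C8.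

The four reaction energies are electronic energies, computed for the gas phase; two reaction energies within 1.0 kcal/mol of each other are too close to call; otherwise the more negative one is named as the lower; the structures of reactants and products were optimised once, at B3LYP-D3(BJ)/def2-SVP, and both levels use them; both reaction energies are defined alike: the difference between the separate, relaxed molecules of the two sides, with the left-hand side subtracted.

The trifluoromethoxy member has a reaction energy of 11.1 kcal/mol at M06-2X/def2-TZVP, the 3,5-difluorophenyl member one of 14.5 kcal/mol: the trifluoromethoxy member is lower in reaction energy by 3.4 kcal/mol.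

At ωB97M-V/def2-TZVP the reaction energy of the trifluoromethoxy member is 12.8 kcal/mol and that of the 3,5-difluorophenyl member 15.7 kcal/mol; the difference comes to 2.9 kcal/mol, and the lower value belongs to the trifluoromethoxy member.

Run the 3,5-difluorophenyl member's reaction forwards and the trifluoromethoxy member's backwards, on paper: the energy of that exchange is the 3,5-difluorophenyl member's reaction energy less the trifluoromethoxy member's.

Between M06-2X/def2-TZVP and ωB97M-V/def2-TZVP the shifts in reaction energy are +1.7 kcal/mol for the trifluoromethoxy member, +1.2 kcal/mol for the 3,5-difluorophenyl member; the difference between the two changes by 0.5 kcal/mol, from +3.4 kcal/mol to +2.9 kcal/mol.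

For this class the count runs over 397 pairs, which draw on 293 reactions: one reaction energy shifts by 0.9 kcal/mol and a pair's difference by 0.2 kcal/mol (median sizes); in eight pairs out of ten the difference changes by 0.5 kcal/mol at most; a lower member is named at M06-2X/def2-TZVP in 300 pairs; at ωB97M-V/def2-TZVP that member stays lower in 285, gives way in none, and the call is too close in 15; this pair is part of that count.

On a further pair from this class, the difference at M06-2X/def2-TZVP serves as the estimate at ωB97M-V/def2-TZVP, to within 0.5 kcal/mol eight times out of ten; of the 300 ranked pairs the ranking survives in 285; for a single reaction energy the median shift is 0.9 kcal/mol, two times the difference's 0.2 kcal/mol or more; the accuracy of either level is not what these counts test.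

In this pair the difference changes by 0.5 kcal/mol, within the rule's 0.5 kcal/mol; and the trifluoromethoxy member keeps the lower reaction energy from M06-2X/def2-TZVP to ωB97M-V/def2-TZVP.

How often such an estimate holds was counted on some computed cases of the class; for further cases it may hold less often.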